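The step to think through is `FC(F)(c1nc2ccccc2c(c1)COc1ccc([C@H]2NC([C@@]3(C2)C[CH:7]3)=O)cc1)F.COC([CH:9]=[CH2:1])=O>>c1cc(ccc1[C@H]1NC([C@]2(C[C@H:7]2[CH2:1][CH:9]C(=O)OC)C1)=O)OCc1c2c(nc(c1)C(F)(F)F)cccc2`.

The substrate holds a three-membered ring and a five-membered ring that share one carbon. C7 carries one hydrogen and the unpaired electron, and its ring neighbours are a methylene group and that shared carbon. The shared carbon also bears the amide carbonyl group. In the methyl acrylate, C1 is the methylene end of the double bond, and C9 bears the ester group.

As drawn, the step is an addition of a carbon radical to an alkene bearing an acceptor group.

Which bonds have to change? C7-C1 forms, and C1-C9 drops to a single bond. No bond breaks as drawn. In the product the unpaired electron stands on C9, next to the ester group, and the three-membered ring remains closed.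

How close do C7 and C1 come at the transition state? The computed structure has C7-C1 measuring 2.39 Å in the transition structure. The new bond in the product has C7-C1 measuring 1.53 Å at the product end.

And the carbon-carbon double bond of the methyl acrylate? The reactant has C1-C9 measuring 1.33 Å at the reactant end of the path, the transition state has C1-C9 of length 1.35 Å in the transition state, and the product has C1-C9 at 1.48 Å at the path's end.

How high does the barrier lie, and where does the step finish? For the energies, numbers mean gas-phase electronic energy, counted from the partners' complex. The neural network potential OrbMol v2 yielded energies and structures. The computation shows a barrier of 2.4 kcal/mol. The step as a whole has a reaction energy of -38.3 kcal/mol from the first minimum to the last. The start is one located arrangement of the partners, in one conformer, which need not be the lowest. The potential was fitted to ωB97M-V/def2-TZVPD.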